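I start with what the forecaster could see: the drawn structures, the bonds that change, the level and the medium. It saw no computed number. I put myself in the same seat and read the reaction, `C1COC([C@@H:7]([C:5]#[CH:3])[O:1][CH:8]=[CH2:2])O1>>C1COC([CH:7]=[C:5]=[CH:3][CH2:2][CH:8]=[O:1])O1`.

The reactant is `[CH:3]#[C:5][C@@H:7]([O:1][CH:8]=[CH2:2])C1OCCO1`. C7 carries three things that matter: the ether oxygen O1, the alkyne carbon C5, and a five-membered ring with two oxygens. O1 goes on to a vinyl group, C8 and then C2. The alkyne ends at C3. I count round: O1, C7, C5, C3, C2, C8. Six atoms, a loop that can close on itself. C2-C3 forms. O1-C7 breaks. C8-O1 rises to a double bond, and C7-C5 rises to a double bond. C2-C8 drops to a single bond, and C3-C5 drops from a triple to a double bond. The product is `O=CCC=C=CC1OCCO1`, an aldehyde with an allene.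

Now the forecast. The forecaster reasoned that no separation of charge is needed and that the six atoms can close a cyclic array. It expected a single saddle point for that reason. For the barrier, the forecaster thought that bonding at the linear alkyne end should cost something extra, because the in-plane orbital would have to bend toward C2. The forecaster argued, mistakenly, that the oxygen-bearing ring on C7 could give something back by steadying any positive character at C7; in fact the ring's oxygens lie beyond a saturated carbon and withdraw electrons inductively. It expected a barrier in the usual range of an unactivated shift of this kind. For the geometry, the forecaster pictured a dissociative saddle point. The breaking bond should be clearly stretched, and the forming bond was expected to be still long. The forecaster judged both partial bonds to be roughly midway between bonded and nonbonded, so the saddle point should be central on the path.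

I go to the calculation, geometry before energy. The reacting atoms do form a ring of six atoms, and the path runs in one stage. I take the new carbon-carbon bond. The optimised saddle point has C2-C3 at 2.13 Å at the transition state, on the way to C2-C3 at 1.51 Å at the product end of the path. On this distance, the blind forecast of 2.20 Å for C2-C3 at the transition state is 0.07 Å longer than the calculated value and counts as a hit.

Next the ether bond. It begins as O1-C7 at 1.42 Å at the reactant end of the path. At the top I find O1-C7 at 1.72 Å at the transition state. The forecast of 1.92 Å for O1-C7 is 0.20 Å longer than the calculated value.

How far have the bonds come? A convention is due here: by bond order is meant the Wiberg bond order in the IAO basis, by charge the IAO charge, at B3LYP-D3(BJ)/def2-SVP. With that fixed, C2-C3 has made 37% of its change in bond order at the transition state, and O1-C7 has made 40% of its change in bond order. In the calculation, the two forming and breaking bonds have made 38% of their change in bond order on average. As to where the saddle point lies on the path, the blind forecast that the transition state would be central does not hold: the transition state is early.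

Now the height. I fix the bookkeeping: barriers are counted from the minimum at the reactant end of the path; unless something else is named they are given in free energy (harmonic, 1 atm), in the gas phase, at M06-2X/def2-TZVP//B3LYP-D3(BJ)/def2-SVP. The product side comes with a reaction energy of -20.2 kcal/mol in free energy (harmonic, 1 atm) between the minima at the two ends of the path at M06-2X/def2-TZVP//B3LYP-D3(BJ)/def2-SVP in the gas phase. For the climb I commit to one figure, a barrier in free energy (harmonic, 1 atm) above the minimum at the reactant end of the path at M06-2X/def2-TZVP//B3LYP-D3(BJ)/def2-SVP in the gas phase that comes to 30.0 kcal/mol. Against that figure, the blind forecast of 29.0 kcal/mol for the barrier in free energy (harmonic, 1 atm) above the minimum at the reactant end of the path at M06-2X/def2-TZVP//B3LYP-D3(BJ)/def2-SVP in the gas phase lies 1.0 kcal/mol under the calculated value and counts as a hit.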